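Let us read the drawing before anything else, and start with what sits on and next to the atoms that react: `CC(C)(C)O[C:3]1=[CH:8][C:2](=[O:9])[C:7](=[O:6])[N:1]1C>>CC(C)(C)O/[C:3](=[N:1]\C)[CH:8]=[C:2]=[O:9].[C-:7]#[O+:6]`.

What do you see on the left? You see a five-membered ring with one nitrogen and four carbons in it. Go round it by label. N1 carries a methyl group and is bonded to C7 and to C3. C7 is a carbonyl carbon with O6 doubly bonded to it, and its other ring neighbour is C2. C2 is a second carbonyl carbon, with O9 on it, so the two carbonyl groups stand side by side in the ring. Next comes C8, which carries one hydrogen and no other group, and a double bond joins it to C3. C3 closes the ring back to N1 and carries the tert-butoxy group through its oxygen. C3 therefore holds two atoms other than carbon, the ring nitrogen and the ether oxygen.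

And on the right? You see two molecules, an open chain and carbon monoxide.

The step drawn here, read from left to right, is a loss of carbon monoxide from a pyrrole-2,3-dione to an imidoylketene.

Now follow the atoms. Which bonds have to go? Two of them: N1-C7 breaks and C7-C2 breaks. These are the two ring bonds that hold C7, and with both gone C7 leaves with O6. C7-O6 becomes the triple bond of carbon monoxide.

What forms? No bond forms between atoms that were unbonded. The remaining changes are changes of order between atoms that are already linked. N1-C3 rises to a double bond, and N1 keeps its methyl group. C8-C3 drops to a single bond. C2-C8 rises to a double bond, and C2, still carrying O9, becomes the middle carbon of the ketene unit, with a double bond on each side.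

What stays put? The tert-butoxy group stays on C3 and the hydrogen stays on C8. The chain on the right runs from the methyl group through N1, C3, C8 and C2 to O9.

Counted from the minimum at the reactant end of the path, the energies are electronic, at B3LYP-D3(BJ)/def2-SVP in the gas phase; how far a bond has come is measured by the share made of its change in Wiberg bond order from end to end of the path. This step's barrier is 47.0 kcal/mol and its reaction energy +38.7 kcal/mol. At the saddle point N1-C7 measures 2.10 Å (bond order 0.31) and C7-C2 measures 2.29 Å (bond order 0.23). 73%: so far, on the mean, the two breaking bonds have come at the saddle point; over 182 steps of the class, computed alike, the median is 74%, and the middle eight tenths run from 71% to 77%: this step lies inside that span. These steps split at their median reaction energy, +37.8 kcal/mol: the less uphill half has its saddle points at a median of 73%, the other half at 75%: in this class the bonds have come less far at the saddle points of the less uphill steps; this step is of the more uphill half. Taken class by class, 154 classes computed alike: the classes' saddle points lie at a median of 26% in the third with the most downhill median reaction energies (-108.0 kcal/mol to -35.0 kcal/mol), 39% in the middle third, 51% in the third at the uphill end (-10.0 kcal/mol to +38.3 kcal/mol); this step's class, at +37.8 kcal/mol, belongs to the last third; for related steps textbooks know this direction, the more downhill the earlier the saddle point, as the Hammond postulate. In this step's class the bonds have come within 3 points of the class's median in eight of ten or more of the steps: so much to allow for on a next step of the class; less far the less uphill that next step is. This step's reaction energy is better taken from ωB97M-V/def2-TZVP, which on the same geometries gives +30.4 kcal/mol. At ωB97M-V/def2-TZVP the median reaction energy for this step's class would be about +29 kcal/mol in place of +37.8 kcal/mol.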